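Take a look at the two reactions as drawn, and you will see one partner shared by both: `C/[N:7]=[N+:6](\C)[N-:2]C(=O)C(F)(F)F`. Its chain of three nitrogens has a trifluoroacetyl group on N2 and methyl groups on N6 and N7. The other partner is a terminal alkyne, and here lies the one change: `c1ccc([C:1]#[CH:4])nc1` in the 2-pyridyl member, `COC[C:1]#[CH:4]` in the methoxymethyl member. Where does the varied group sit? On C1, one of the two alkyne carbons that gain a bond. N7-C1 forms at that carbon and N2-C4 forms at the terminal carbon C4, closing a ring of five atoms.

What would you forecast from these structures alone? The forecaster reasoned that the nitrogen end of the dipole would donate into the alkyne. It reasoned that the barrier would depend on how low the alkyne's accepting orbital lay. The forecaster expected the conjugated 2-pyridyl ring to lower that orbital and to delocalize the character building on C1. The methoxymethyl group was thought to withdraw weakly by induction and to offer no conjugation. The forecaster concluded that the 2-pyridyl member would have the lower barrier and guessed a size for the gap.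

The level is ωB97M-V/def2-TZVP//B3LYP-D3(BJ)/def2-SVP in the gas phase and the energies are given in electronic energy, unless something else is named; a barrier is counted from the separated molecules. The blind forecast that the 2-pyridyl member would have the lower barrier holds: the barrier in electronic energy above the separated molecules at ωB97M-V/def2-TZVP//B3LYP-D3(BJ)/def2-SVP in the gas phase for the 2-pyridyl member, 8.9 kcal/mol, is lower than that for the methoxymethyl member, 11.1 kcal/mol. On the size of the gap, the blind forecast of 2.5 kcal/mol for the gap by which the 2-pyridyl member would lie below the other, both barriers taken in electronic energy above the separated molecules at ωB97M-V/def2-TZVP//B3LYP-D3(BJ)/def2-SVP in the gas phase, came out 0.3 kcal/mol too large, which counts as a hit. The barrier in electronic energy above the separated molecules at ωB97M-V/def2-TZVP//B3LYP-D3(BJ)/def2-SVP in the gas phase of the 2-pyridyl member lies 2.2 kcal/mol below that of the methoxymethyl member.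

Now look at each transition state. The varied group stands on C1. The bond to ask about is N7-C1. N7-C1 at the transition state of the methoxymethyl member, 2.16 Å, is shorter than that bond at the transition state of the 2-pyridyl member, 2.26 Å. And at the other end of the alkyne? N2-C4 at the transition state of the methoxymethyl member, 2.12 Å, is longer than that bond at the transition state of the 2-pyridyl member, 2.03 Å. How do the two distances compare inside each member? N2-C4 at the transition state of the 2-pyridyl member, 2.03 Å, is shorter than N7-C1, 2.26 Å, and N2-C4 at the transition state of the methoxymethyl member, 2.12 Å, is shorter than N7-C1, 2.16 Å.

How far has each bond come? Bond orders are Wiberg bond orders in the IAO basis, at B3LYP-D3(BJ)/def2-SVP. In those terms, the two members are about the same in the share of its change in bond order that N7-C1 has made and the share of its change in bond order that N2-C4 has made, all at the transition state. N2-C4 and N7-C1 are about equally far along at the transition state of the methoxymethyl member. The transition state is early in both members.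

Where does the step end? The reaction energy in electronic energy between the separate, relaxed molecules of the two sides at ωB97M-V/def2-TZVP//B3LYP-D3(BJ)/def2-SVP in the gas phase for the methoxymethyl member, -64.2 kcal/mol, is higher than that for the 2-pyridyl member, -65.4 kcal/mol.

Does the N2-C4 distance go along with the barrier in this pair? In this pair the lower barrier in electronic energy above the separated molecules at ωB97M-V/def2-TZVP//B3LYP-D3(BJ)/def2-SVP in the gas phase goes with the shorter N2-C4 distance at the transition state.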